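Six atoms carry every change in `Br[C:8]([CH2:2][O:4][CH:1]=[CH2:3])=[CH2:9]`: C3, C1, O4, C2, C8 and C9. In the reactant they form an open chain. C3 and C1 are the vinyl carbons, O4 is the ether oxygen, C2 is the methylene group next to it, and C8, which bears the bromine, is doubly bonded to the terminal methylene C9. The two chain ends are C3 and C9. In going to `Br[C:8](=[CH2:2])[CH2:9][CH2:3][CH:1]=[O:4]`, C3-C9 forms and O4-C2 breaks. Of the four bonds in between, C1-O4 rises to a double bond, giving the aldehyde, and C2-C8 rises to a double bond, while C3-C1 drops to a single bond and C8-C9 drops to a single bond. The bromine stays on C8 throughout, so the product again holds a bromoalkene, now with C2 as its terminal carbon. At the transition state the reacting atoms form a ring of six, and the optimised saddle point has the boat shape.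

How high does this saddle point lie above the reactant? The question has a definite answer only once a convention is fixed: barriers are counted from the reactant at its lowest located minimum; unless something else is named they are given in electronic energy, in the gas phase, at ωB97M-V/def2-TZVP//B3LYP-D3(BJ)/def2-SVP. Under this convention the calculation finds a 36.5 kcal/mol barrier in electronic energy above the reactant at its lowest located minimum at ωB97M-V/def2-TZVP//B3LYP-D3(BJ)/def2-SVP in the gas phase.

What does the same saddle point give when only the level of theory is exchanged? With nothing reoptimised, on the geometries optimised at B3LYP-D3(BJ)/def2-SVP, the saddle point's and those of the minima on both sides, the barrier in electronic energy above the reactant at its lowest located minimum in the gas phase comes to 31.6 kcal/mol at B3LYP-D3(BJ)/def2-SVP, 34.4 kcal/mol at PBE0-D3(BJ)/def2-SVP, 36.9 kcal/mol at ωB97X-D/def2-TZVP and 36.5 kcal/mol at ωB97M-V/def2-TZVP. Each entry can also be stated as a shift against the level of the geometry. For the other functional with the same basis set, set against B3LYP-D3(BJ)/def2-SVP, PBE0-D3(BJ)/def2-SVP//B3LYP-D3(BJ)/def2-SVP raises the barrier, counted from the reactant at its lowest located minimum, by 2.8 kcal/mol, both in electronic energy in the gas phase. For one of the two levels with the other basis set, set against B3LYP-D3(BJ)/def2-SVP, ωB97X-D/def2-TZVP//B3LYP-D3(BJ)/def2-SVP raises the barrier, counted from the reactant at its lowest located minimum, by 5.2 kcal/mol, both in electronic energy in the gas phase.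

What does a surrounding medium do to the barrier? Three continuum descriptions were applied to the same structures. In the first of them, going from the gas phase to the SMD (solvation model based on density) continuum model of toluene at B3LYP-D3(BJ)/def2-SVP, in electronic energy, lowers the barrier, counted from the reactant at its lowest located minimum, by 1.3 kcal/mol. In the second, going from the gas phase to a conductor-like polarizable continuum model of acetonitrile at B3LYP-D3(BJ)/def2-SVP, in electronic energy, lowers the barrier, counted from the reactant at its lowest located minimum, by 1.9 kcal/mol. In the third, going from the gas phase to the SMD (solvation model based on density) continuum model of acetonitrile at B3LYP-D3(BJ)/def2-SVP, in electronic energy, lowers the barrier, counted from the reactant at its lowest located minimum, by 2.2 kcal/mol.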